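The forecaster could see the drawn structures, the list of bonds that change, the level of theory and the medium. It could see no energy, no length and no bond order from the calculation. The case is the fragmentation `C1[CH2:8][CH:3]1[O:1][CH:5]=[O:6]>>[O+:6]#[C-:5].C([CH3:8])[CH:3]=[O:1]`, in which the formate ester `O=COC1CC1` gives carbon monoxide and the aldehyde `CCC=O`.

The drawing fixes what must happen. The ring bond C3-C8 breaks. The formyl carbon C5 gives up two partners: C5-H5 breaks and C5-O1 breaks. The hydrogen arrives at the former ring carbon, where C8-H5 forms. O1 stays on C3 and ends as the oxygen of the aldehyde group, while C5 and O6 leave as carbon monoxide.

From these structures the forecaster reasoned toward a barrier. It reasoned that the bent bonds of the three-membered ring should be cheaper to stretch than an ordinary carbon-carbon bond. It argued that the new aldehyde carbonyl and the carbon monoxide should make the step thermodynamically favourable. Against this, the forecaster held that breaking three bonds while a hydrogen shifts within a tight cyclic array would demand distortion in several places at once. The barrier was therefore expected to lie above that of ordinary pericyclic reactions, yet it should stay below the cost of a homolysis in separate steps.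

On geometry, the forecaster pictured the ring bond as stretched at the saddle point but still partly intact. The ester carbon-oxygen bond should, in the forecaster's view, be somewhat shorter than the ring bond there. With a moderately favourable reaction energy and several bonds partly made and partly broken, the forecaster expected a transition state roughly midway along the path.

Now the calculation. In the transition state the reacting atoms form a ring of five atoms, and the path has a single stage. For the ring bond and the ester bond the calculation gives C3-C8 at 1.50 Å at the reactant end of the path and C5-O1 at 1.35 Å. At the saddle point the calculation gives 1.45 Å for C8-H5 and 1.39 Å for C5-H5 and 1.90 Å for C3-C8 and 1.71 Å for C5-O1 at the transition state.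

How far each bond has gone is a matter of bond orders; here the bond orders are of Wiberg's kind, in the IAO basis and the charges are IAO charges, at B3LYP-D3(BJ)/def2-SVP. For the ring bond, C3-C8 has made 52% of its change in bond order at the transition state, and for the ester bond, C5-O1 has made 47% of its change in bond order. For the hydrogen in flight, C5-H5 has made 45% of its change in bond order and C8-H5 has made 41% of its change in bond order. Over the whole set, the four forming and breaking bonds have made 46% of their change in bond order on average. The two bonds that end with multiple-bond character show a bond order of 2.19 for O6-C5 and a bond order of 1.32 for O1-C3.

The question of height remains, and a convention is needed for it: barriers are counted from the minimum at the reactant end of the path; unless something else is named they are given in electronic energy, in the gas phase, at ωB97M-V/def2-TZVP//B3LYP-D3(BJ)/def2-SVP. The calculation gives a barrier of 58.0 kcal/mol in electronic energy above the minimum at the reactant end of the path at ωB97M-V/def2-TZVP//B3LYP-D3(BJ)/def2-SVP in the gas phase. For the step as a whole it gives a reaction energy of -10.9 kcal/mol in electronic energy between the minima at the two ends of the path at ωB97M-V/def2-TZVP//B3LYP-D3(BJ)/def2-SVP in the gas phase.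

The verdicts can then be taken one at a time. On the height of the saddle point, the blind forecast of 63.0 kcal/mol for the barrier in electronic energy above the minimum at the reactant end of the path at ωB97M-V/def2-TZVP//B3LYP-D3(BJ)/def2-SVP in the gas phase came out 5.0 kcal/mol too high. On the ring bond, the blind forecast of 2.05 Å for C3-C8 at the transition state came out 0.15 Å too long, which counts as a hit. On the ester bond, the forecast of 1.85 Å for C5-O1 came out 0.14 Å too long, which counts as a hit. On the place of the saddle point along the path, the blind forecast that the transition state would be central holds: this is a central transition state.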